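`C[C:4]([CH:8]=[CH2:3])=[CH2:1].N#C/[CH:7]=[CH:2]/Cl`

Two new bonds have to be made: C3-C2 forms and C1-C7 forms, and each joins a carbon of one molecule to a carbon of the other. C3 and C1 are the two methylene ends of the diene `C[C:4]([CH:8]=[CH2:3])=[CH2:1]`, which is isoprene. In it, C1 is double-bonded to C4, C3 is double-bonded to C8, and a single bond joins C4 to C8. The methyl group sits on C4, one of the two inner carbons of the diene, and the other inner carbon, C8, carries a hydrogen. The other molecule is the alkene `N#C/[CH:7]=[CH:2]/Cl`, with one substituent on each of its two carbons: C7 bears the cyano group and C2 bears the chlorine, and the two are drawn trans across the double bond. Each of these carbons also carries a hydrogen.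

As drawn, no bond breaks; the remaining changes are changes of bond order. C8-C4 rises to a double bond. C3-C8 drops to a single bond, C4-C1 drops to a single bond, and C2-C7 drops to a single bond.

The product is `C[C:4]1=[CH:8][CH2:3][C@H:2](Cl)[C@@H:7](C#N)[CH2:1]1`, a cyclohexene with one ring of six atoms, running from C4 through C8, C3, C2, C7 and C1 and back to C4. Its one ring double bond lies between C4 and C8. The methyl group stays on C4, and so it ends up on a carbon of that double bond. C3 and C1 are now methylene groups of the ring, C3 lying between C8 and C2, and C1 between C4 and C7. The chlorine stays on C2 and the cyano group on C7, two neighbouring ring carbons, each drawn with a defined configuration. C1 alone separates C7 from C4, whereas C3 and C8 both lie between C2 and C4.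

50 reactions that we have computed ourselves make up a card of this reaction's class: each, as drawn, a Diels-Alder reaction, each with a path that joins its two ends; all of them are computed here along the path that puts the dienophile's carbonyl, cyano or nitro group exo (away from the diene's inner carbons) and places the carbon that bears it 1,3 to the diene's substituted carbon on the new ring, and pair a 2-substituted open-chain diene with an (E)-1,2-disubstituted alkene. A barrier counts from the separated molecules; all energies are electronic, at ωB97M-V/def2-TZVP//B3LYP-D3(BJ)/def2-SVP in the gas phase. From 16.4 kcal/mol to 24.2 kcal/mol run the middle eight tenths of the card's barriers; the median of all is 19.4 kcal/mol. The card's test on itself: each member is left out in turn and given the median of the others; the mean absolute error is 2.6 kcal/mol, and 54% of the estimates lie within two kcal/mol. Left out in its turn, this reaction is given 19.3 kcal/mol. The barrier from the calculation itself is 20.6 kcal/mol. This barrier lies inside the span in which eight of ten of the card's barriers lie. The estimate is 1.3 kcal/mol too low; this miss is smaller than the card's mean error, 2.6 kcal/mol. At the saddle point, for C3-C2 eight of ten of the card's reactions have 2.07 Å to 2.18 Å, the card estimates 2.13 Å, and the calculation gives 2.14 Å; for C1-C7 eight of ten of the card's reactions have 2.26 Å to 2.47 Å, the card estimates 2.38 Å, and the calculation gives 2.38 Å. The saddle point is early, judged by how far the bond changes have come.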